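Look at what hangs on the reacting atoms in `[H]/N=[CH:3]\[N+:9](=[CH2:6])[CH2-:4]>>[H]/N=[CH:3]\[CH2:4][N:9]=[CH2:6]`: the nitrogen N9 carries a formal plus charge and three carbons, and its neighbour C4 is a methylene group with a formal minus charge. This step is classed by the bonds that change in it: a carbon-carbon bond forms and a carbon-nitrogen bond breaks; the other members are steps that start from one molecule, taken from a public data set and computed anew, that share this pattern. In the steps of one class the same bonds change and the same ones share an atom; the members have at most 10 non-hydrogen atoms.

C3 is the carbon of an imine group: it holds one hydrogen, a double bond to a nitrogen that has its own hydrogen, and a single bond to N9. C6 is a terminal methylene group, double-bonded to N9. C4 holds two hydrogens and a single bond to N9. The molecule is an open chain, and its two formal charges sit on neighbouring atoms and cancel to a neutral whole. In this step the imine carbon C3 shifts from the nitrogen to the neighbouring carbon: the C4-C3 bond forms and the C3-N9 bond breaks. At the saddle point C3, C4 and N9 form a three-membered ring, with C6 outside it. The product `[H]/N=[CH:3]\[CH2:4][N:9]=[CH2:6]` has lost both formal charges: C4 is now a neutral methylene link between C3 and N9, and N9 is a neutral nitrogen with two neighbours, C4 and C6.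

Geometries from B3LYP-D3(BJ)/def2-SVP; on them electronic energies in the gas phase, barriers from the minimum at the reactant end of the path. From B3LYP/def2-SVP to B3LYP-D3(BJ)/def2-SVP this step's barrier goes from 30.0 kcal/mol to 30.7 kcal/mol: by +0.7 kcal/mol. The 155 steps of its class computed alike show +0.3 kcal/mol in the median for that change, eight of ten between -0.3 kcal/mol and +0.8 kcal/mol: this step lies inside that span. A small median move, +0.3 kcal/mol: the allowance is what to mind; what carries over to a next step computed alike is the barrier at B3LYP/def2-SVP plus the class's median, with an allowance of 0.6 kcal/mol, as an estimate of the barrier at B3LYP-D3(BJ)/def2-SVP: in the class itself that held for eight of ten or more of the steps. This step's own barriers, 30.0 kcal/mol at B3LYP/def2-SVP and 30.7 kcal/mol at B3LYP-D3(BJ)/def2-SVP, differ by 0.7 kcal/mol; with the median added the sum reads 30.3 kcal/mol and misses by 0.4 kcal/mol: within the allowance. This step is one of the 155 steps counted.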